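What happens to the atoms in this step, and how high is its barrier?

Take the step as drawn and look at what sits on the reacting atoms: `C[C@@H](C1CC1)[CH:2]=[O+:8][BH3-:7]>>C[C@@H](C1CC1)[CH2:2][O:8][BH2:7]`. The step drawn here, read from left to right, is a hydride shift from boron to carbon in the Lewis adduct of a borane and a carbonyl compound. In the reactant, C2 carries one hydrogen and is joined to a stereocentre bearing a methyl group and a cyclopropyl group. C2 is double-bonded to O8, which holds a formal positive charge. O8 is bonded to B7, which holds a formal negative charge and carries H7 and two further hydrogens. H7 passes from B7 to C2: the H7-C2 bond forms and the B7-H7 bond breaks. The C2-O8 bond drops to a single bond. In the product, C2 carries two hydrogens, O8 joins C2 to B7, and B7 has two hydrogens, with neither O8 nor B7 holding a formal charge.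

Nothing was optimised in a solvent model: the gas-phase geometries are kept, and the energy in such a model is computed on them as they are; every barrier here is an electronic energy at B3LYP-D3(BJ)/def2-SVP; each barrier stands above the reactant at its lowest located minimum. This step's barrier stands at 16.3 kcal/mol in the gas phase and at 18.1 kcal/mol in a conductor-like polarizable continuum model of toluene; that makes a shift of +1.8 kcal/mol. With 257 steps of this class counted, the shift of the barrier has +1.5 kcal/mol as its median and +1.1 kcal/mol to +1.9 kcal/mol as the span of eight in ten; this step is one of the counted; it lies within that span. As for a further step of this class, the barrier in the conductor-like model of toluene is estimated as the one in the gas phase plus 1.5 kcal/mol; that estimate has a margin of 0.4 kcal/mol, the farthest that the span runs from its median; no error of a continuum model is in that margin, only the spread of the shift. Taking this step as the case, 16.3 kcal/mol plus 1.5 kcal/mol is 17.8 kcal/mol, while the conductor-like model of toluene gives 18.1 kcal/mol, a distance of 0.3 kcal/mol, inside the margin; without the 1.5 kcal/mol of the rule the gap is 1.8 kcal/mol.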